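`COc1ccc([C:2]2=[CH:7][C@@H:4]3[O:8][C:11](=O)[C@@:9]2(F)[CH:10]=[CH:3]3)cc1>>O=[C:11]=[O:8].COc1ccc(-[c:2]2[c:9](F)[cH:10][cH:3][cH:4][cH:7]2)cc1`

`COB(OC)[C:2]1=[CH:7][C@H:4]2[O:8][C:11](=O)[C@:9]1(F)[CH:10]=[CH:3]2>>O=[C:11]=[O:8].COB(OC)[c:2]1[c:9](F)[cH:10][cH:3][cH:4][cH:7]1`

Each of the two reactions drawn here, read from left to right, is a retro-Diels-Alder loss of carbon dioxide from the bicyclic adduct of a 2-pyrone and an alkyne.

Both reactants share one bicyclic skeleton. A carbon ring runs through C2, C7, C4, C3, C10 and C9, with double bonds between C2 and C7 and between C3 and C10. C4 and C9 are the bridgeheads, and a lactone bridge spans them: C9 carries the carbonyl carbon C11, and C11 is joined through the ring oxygen O8 to C4. Fluorine sits on C9 in both molecules. In both reactions C9-C11 breaks and C4-O8 breaks, and no bond forms between atoms that were apart in the reactant. The bridge leaves as carbon dioxide, made up of C11, O8 and the carbonyl oxygen, and the carbon ring remains as a benzene ring.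

The one group that is changed stands on C2. The 4-methoxyphenyl member has there a benzene ring carrying a methoxy group para to its link with C2; the dimethoxyboryl member has a boron atom bearing two methoxy groups, bonded to C2 through boron. C2 belongs to neither breaking bond, and it is directly bonded to C9: the group stands on a neighbour of an atom at which a bond breaks. The second product of the 4-methoxyphenyl member is a fluorinated biaryl, with fluorine on C9 and the 4-methoxyphenyl group on the adjacent C2. That of the dimethoxyboryl member is a fluorinated benzene with the dimethoxyboryl group on C2, adjacent to fluorine on C9.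

One set of geometries, from B3LYP-D3(BJ)/def2-SVP, serves both levels; for either member a barrier is the height above the reactant at its lowest located minimum; the numbers compared are electronic energies in the gas phase; at 1.0 kcal/mol or less a gap counts as too close to call.

For the 4-methoxyphenyl member the barrier at B3LYP-D3(BJ)/def2-SVP is 11.8 kcal/mol, for the dimethoxyboryl member it is 13.3 kcal/mol: the 4-methoxyphenyl member has the lower barrier, by 1.5 kcal/mol.

At B3LYP-D3(BJ)/def2-TZVP the calculation gives 10.4 kcal/mol for the 4-methoxyphenyl member and 11.9 kcal/mol for the dimethoxyboryl member; the 4-methoxyphenyl member's is the lower by 1.5 kcal/mol.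

From B3LYP-D3(BJ)/def2-SVP to B3LYP-D3(BJ)/def2-TZVP the 4-methoxyphenyl member's barrier moves by -1.4 kcal/mol and the dimethoxyboryl member's by -1.4 kcal/mol; the gap, the dimethoxyboryl member's barrier less the 4-methoxyphenyl member's, stays at +1.5 kcal/mol: unchanged to the tenth.

With 329 pairs of 247 reactions of this class counted, 1.6 kcal/mol is the median size of a barrier's move and 0.2 kcal/mol that of a gap's; eight of ten gaps move by 0.3 kcal/mol or less; where the gap is called at B3LYP-D3(BJ)/def2-SVP, in 129 pairs, the order holds at B3LYP-D3(BJ)/def2-TZVP in 111, turns in none and is too close to call in 18; the class's count takes in this pair too.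

If a further pair of this class is in question, the gap at B3LYP-D3(BJ)/def2-TZVP is estimated as the gap at B3LYP-D3(BJ)/def2-SVP, plus or minus 0.3 kcal/mol in eight cases of ten; the barriers themselves move at least twice as far: 1.6 kcal/mol in the median against 0.2 kcal/mol; these numbers are on the change of level alone, not on how true either level is.

This pair's gap moves by 0.0 kcal/mol, within the allowance of 0.3 kcal/mol; the order of the two holds, with the 4-methoxyphenyl member the lower at B3LYP-D3(BJ)/def2-SVP as at B3LYP-D3(BJ)/def2-TZVP.

How often such an estimate holds was counted on some computed cases of the class; for further cases it may hold less often.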